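`c1ccc([CH:5]=[N+:2]=[N-:6])cc1.C[C:9]1=[CH:1]C1`

Start with the bonds, and keep your eye on the labels. Two new bonds have to be made: C5-C1 forms, and N6-C9 forms. Nothing is broken outright. In the drawn structures C1-C9 drops to a single bond, and so does the link C5-N2.

Who brings which atoms? The diazo compound `c1ccc([CH:5]=[N+:2]=[N-:6])cc1` brings three of them in a row: C5, which bears the phenyl group, then N2 in the middle, then the terminal N6. The cyclopropene `C[C:9]1=[CH:1]C1` brings the two carbons of its double bond: C9, which bears the methyl group, and C1, which bears a hydrogen. Join the ends of the one to the ends of the other and you get `C[C@@:9]12C[C@@H:1]1[C@H:5](c1ccccc1)[N:2]=[N:6]2`, where the three-membered ring is kept and shares an edge with the new ring that holds both nitrogens.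

What does that make of the saddle point? The reacting atoms C5, N2, N6, C9 and C1 form a ring of five atoms there. This structure and the minima on both sides of it were optimised at B3LYP-D3(BJ)/def2-SVP; every other level you will hear about is a single point on those geometries.

Now the open questions. How high is the climb to this saddle point? And what number do you read for it when the level is another one?

You need a convention for that, so take it down once: what follows is electronic energy at B3LYP-D3(BJ)/def2-SVP in the gas phase wherever nothing else is named, with each barrier counted from the separated molecules. With the geometry's own level, the two molecules meet a barrier in electronic energy above the separated molecules at B3LYP-D3(BJ)/def2-SVP in the gas phase that comes to 7.8 kcal/mol. Keep the basis set, take the next level, and the calculation finds a barrier in electronic energy above the separated molecules at PBE0-D3(BJ)/def2-SVP//B3LYP-D3(BJ)/def2-SVP in the gas phase that comes to 7.6 kcal/mol. The third level in the row yields a barrier in electronic energy above the separated molecules at ωB97X-D/def2-TZVP//B3LYP-D3(BJ)/def2-SVP in the gas phase that comes to 13.3 kcal/mol.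

What about the energy of the whole step? At the geometry's own level you get a -52.8 kcal/mol reaction energy in electronic energy between the separate, relaxed molecules of the two sides at B3LYP-D3(BJ)/def2-SVP in the gas phase. Next comes a -61.3 kcal/mol reaction energy in electronic energy between the separate, relaxed molecules of the two sides at PBE0-D3(BJ)/def2-SVP//B3LYP-D3(BJ)/def2-SVP in the gas phase. Then you have a -57.1 kcal/mol reaction energy in electronic energy between the separate, relaxed molecules of the two sides at ωB97X-D/def2-TZVP//B3LYP-D3(BJ)/def2-SVP in the gas phase.

Which way do the shifts go, and by how much? Take the levels in the same order. Set against B3LYP-D3(BJ)/def2-SVP, PBE0-D3(BJ)/def2-SVP//B3LYP-D3(BJ)/def2-SVP moves the barrier, counted from the separated molecules, by 0.3 kcal/mol, which counts as about the same, both in electronic energy in the gas phase. Set against B3LYP-D3(BJ)/def2-SVP, ωB97X-D/def2-TZVP//B3LYP-D3(BJ)/def2-SVP raises the barrier, counted from the separated molecules, by 5.5 kcal/mol, both in electronic energy in the gas phase.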